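What does the step `C[Si](C)(C)C[C:8]1=[CH:1][C:2](=O)[C:5]1(C)C>>C[Si](C)(C)C[C:8](=[C:5](C)C)[CH:1]=[C:2]=O` do at its transition state, and how high is its barrier?

The forecaster pictured the pi electrons reorganizing as C2-C5 stretched. It reasoned that the double bond C1-C8 would shift to C8-C5 and that C1-C2 would become a double bond. It reasoned that the carbonyl carbon C2 would end as the central carbon of a ketene. As drawn, from left to right, this step is an electrocyclic ring opening of a cyclobutenone to a vinylketene.

In the drawn reactant `C[C:5]1(C)[C:2](=O)[CH:1]=[C:8]1C[Si](C)(C)C`, C5 carries two methyl groups, C8 carries the trimethylsilylmethyl group, and C2 is the carbonyl carbon of the four-membered ring. On the product side, `C[C:5](C)=[C:8]([CH:1]=[C:2]=O)C[Si](C)(C)C` keeps C2 bonded to oxygen and to C1, and C5 is joined by a double bond to C8.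

The forecaster expected the two methyl groups to stabilize the partial radical or cationic character developing at C5. It expected them to lower the barrier relative to an unsubstituted ring, since they would end up on the alkene of the product. The forecaster judged that the silyl group on C8 would donate electron density into the developing diene-like system. It judged that this mild effect should change little, since the group would stand one atom removed from the breaking bond. The forecaster concluded that these substituents would take something off the barrier of the parent ring. The forecaster expected the breaking bond at the transition state to be stretched well beyond a normal single bond yet short of fully broken. It concluded that the saddle would lie near the middle of the path, so the transition state should be central.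

The first item is the geometry of the saddle point, which has a single imaginary frequency of 471i cm-1. The path runs in one stage. The drawn ring has a C2-C5 distance of 1.57 Å at the reactant end of the path. Next along the path stands a C2-C5 distance of 2.10 Å at the transition state. For this distance, the forecast of 2.15 Å for C2-C5 is 0.05 Å longer than the calculated value and counts as a hit.

Bonding comes next, and here the charges are IAO charges and the bond orders are of Wiberg's kind, in the IAO basis, at B3LYP-D3(BJ)/def2-SVP. The computed structure shows C2-C5 with a bond order of 0.41 at the transition state. Around the ring stand C2-C1 with a bond order of 1.38, C8-C5 with a bond order of 1.28 and C1-C8 with a bond order of 1.32. C2-C5 has made 57% of its change in bond order. On the look of the saddle point, the blind forecast that the transition state would be central holds: this is a central transition state.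

Energies remain, and energies are given in electronic energy with zero-point energy at ωB97M-V/def2-TZVP//B3LYP-D3(BJ)/def2-SVP in the gas phase, unless something else is named, and a barrier is counted from the minimum at the reactant end of the path. Across the whole step the ring and the vinylketene are separated by a reaction energy in electronic energy with zero-point energy between the minima at the two ends of the path at ωB97M-V/def2-TZVP//B3LYP-D3(BJ)/def2-SVP in the gas phase that comes to 3.3 kcal/mol. For the climb to the saddle point, the calculation gives a 29.9 kcal/mol barrier in electronic energy with zero-point energy above the minimum at the reactant end of the path at ωB97M-V/def2-TZVP//B3LYP-D3(BJ)/def2-SVP in the gas phase. The blind forecast of 27.0 kcal/mol for the barrier in electronic energy with zero-point energy above the minimum at the reactant end of the path at ωB97M-V/def2-TZVP//B3LYP-D3(BJ)/def2-SVP in the gas phase lies 2.9 kcal/mol under the calculated value.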